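Let us start with what is drawn. The reactant `C=[C:7]1[NH:3][O:4][NH:5][CH:8]1C` is a five-membered ring of C7, N3, O4, N5 and C8. C7 carries the exocyclic methylene group and sits next to N3, which bears a hydrogen. C8 carries a methyl group and a hydrogen and sits next to N5, which also bears a hydrogen. O4 lies between the two nitrogens. On the product side we draw the allene `C=[C:7]=[CH:8]C` and the three-atom fragment `[H]/[N:3]=[O+:4]/[NH-:5]`, with a positive oxygen and a negative nitrogen. Two bonds break, C8-N5 and N3-C7, and C8-C7 rises to a double bond, as does N3-O4.

What would one say from the drawing alone? The forecaster reasoned that the ring would split along both carbon-nitrogen bonds in a single continuous event with no intermediate. The forecaster thought that the bond at the saturated, methyl-bearing C8 would stretch more readily than the bond at the trigonal C7, so it expected C8-N5 to change before N3-C7. The forecaster judged both fragments to be costly species, and it expected the transition state to come late for that reason. With two bonds to break and scant compensation, the forecaster expected a barrier of the size that it then named.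

Now we walk the path. Two conventions before any number goes on the board: what follows is electronic energy at B3LYP-D3(BJ)/def2-SVP in the gas phase wherever nothing else is named, with each barrier counted from the minimum at the reactant end of the path. Also, by bond order is meant the Wiberg bond order in the IAO basis, by charge the IAO charge.

We look at the reactant end, and what we watch are the two carbon-nitrogen contacts of the ring: at 2% of the stretch of the path in which the bonds change the electronic energy at B3LYP-D3(BJ)/def2-SVP in the gas phase is 11.0 kcal/mol above the minimum at the reactant end of the path, with C8-N5 at 1.68 Å (bond order 0.92), N3-C7 at 1.45 Å (1.05).

Where is the top of the climb? In the calculation, the transition state lies at 71% of the stretch of the path in which the bonds change. The ring of five reacting atoms is still recognisable there, and the computed profile has a barrier in electronic energy above the minimum at the reactant end of the path at B3LYP-D3(BJ)/def2-SVP in the gas phase that comes to 73.4 kcal/mol. On the same geometry, the second method yields a barrier in electronic energy above the minimum at the reactant end of the path at ωB97M-V/def2-TZVP//B3LYP-D3(BJ)/def2-SVP in the gas phase that comes to 82.1 kcal/mol. Concerning the height, the blind forecast of 45.0 kcal/mol for the barrier in electronic energy above the minimum at the reactant end of the path at B3LYP-D3(BJ)/def2-SVP in the gas phase came out 28.4 kcal/mol too low. The blind forecast that the transition state would be late holds: judged by how far the bond changes have come, the transition state is late.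

Do the two breaking bonds go one after the other? For the pair at the saddle point we can write that C8-N5 and N3-C7 are about equally far along at the transition state. As for their midpoints, C8-N5 reaches half of its change at 48% of the stretch of the path in which the bonds change, and N3-C7 reaches half of its change at 50% of that stretch. On the sequence, the blind forecast that C8-N5 would change before N3-C7 along the path stays open: the calculation does not settle it.

How many stages does the path have between its two ends? The forecast that the path would run in one stage holds: the path runs in one stage.

What remains is the product end, where we again read the same two contacts and the energy of the separating allene and three-atom fragment: at 99% of the stretch of the path in which the bonds change the electronic energy at B3LYP-D3(BJ)/def2-SVP in the gas phase is 71.3 kcal/mol above the minimum at the reactant end of the path, with C8-N5 at 2.73 Å (bond order 0.07), N3-C7 at 2.66 Å (0.07).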